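`C/[CH:9]=[S+:7]/[O-:3].CC(C)(C)[C:1]#[CH:5]`

Same in both reactions: the alkyne `[CH:5]#[C:1]C(C)(C)C`, with a tert-butyl group on C1 and a hydrogen on C5, and a partner in which C9 is double-bonded to S7, S7 carries the formal plus charge, and O3 on S7 carries the formal minus charge. In both, C9-C1 and O3-C5 form in the same step, C9-S7 drops to a single bond, C1-C5 drops to a double bond, and a ring of five atoms closes through C1, C5, O3, S7 and C9.

The one change is the group on C9: methyl in `C/[CH:9]=[S+:7]/[O-:3]`, cyanomethyl in `N#CC/[CH:9]=[S+:7]/[O-:3]`. The cyanomethyl group carries its cyano group on the carbon attached to C9. C9 takes on a new bond in this step, and the varied group is attached directly to it.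

Open questions. How high is the barrier in each member? How far has each new bond come at the transition state? What are the charges on the reacting atoms? Where does the step end?

Barrier to begin with. Energies are given in electronic energy at ωB97M-V/def2-TZVP//B3LYP-D3(BJ)/def2-SVP in the gas phase, unless something else is named, and a barrier is counted from the separated molecules. Going from the methyl member to the cyanomethyl member lowers the barrier in electronic energy above the separated molecules at ωB97M-V/def2-TZVP//B3LYP-D3(BJ)/def2-SVP in the gas phase by 1.3 kcal/mol, from 25.9 kcal/mol to 24.6 kcal/mol.

Now the saddle point of each member. The group sits on C9. The bond to ask about next is C9-C1, then O3-C5 at the other end of the partner. Bond orders are Wiberg bond orders in the IAO basis and charges are IAO charges, at B3LYP-D3(BJ)/def2-SVP. C9-C1 and O3-C5 are about equally far along at the transition state of the methyl member, and C9-C1 and O3-C5 are about equally far along at the transition state of the cyanomethyl member. Placed along the path, the transition state is early in both members.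

And the lengths of those two new bonds, with the charges on the four atoms that carry them? The two members are about the same in the C9-C1 distance, the O3-C5 distance, the charge on C9, the charge on O3, the charge on C1 and the charge on C5, all at the transition state.

The step ends at the ring, `C[C@H]1SOC=C1C(C)(C)C` for methyl and `CC(C)(C)C1=COS[C@@H]1CC#N` for cyanomethyl. For these two endpoints, the reaction energy in electronic energy between the separate, relaxed molecules of the two sides at ωB97M-V/def2-TZVP//B3LYP-D3(BJ)/def2-SVP in the gas phase for the cyanomethyl member, -52.5 kcal/mol, is lower than that for the methyl member, -48.0 kcal/mol.

A second look at the barrier pair comes from the method behind the geometries, where the barrier in electronic energy above the separated molecules at B3LYP-D3(BJ)/def2-SVP in the gas phase for the methyl member, 15.1 kcal/mol, is higher than that for the cyanomethyl member, 13.7 kcal/mol.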